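Two bonds have to form in `O=[C:7]=[C:4](Cl)Cl.FC(F)(F)[C:6]#[C:2]Cl>>O=[C:7]1[C:4](Cl)(Cl)[C:6](C(F)(F)F)=[C:2]1Cl`: C4-C6 and C7-C2. C4-C7 drops to a single bond, and C2-C6 drops from a triple to a double bond. The product ring holds four atoms and carries a carbonyl group. The step drawn here, read from left to right, is a [2+2] cycloaddition of a ketene with an alkyne to a cyclobutenone. Partner A is `O=[C:7]=[C:4](Cl)Cl`, which bears C4 and C7, and partner B is `FC(F)(F)[C:6]#[C:2]Cl`, which bears C2 and C6. Each new bond joins a carbon of one partner to a carbon of the other.

What sits on the reacting atoms? C7 carries the oxygen, C4 carries two chlorines, C2 carries one chlorine and C6 carries the trifluoromethyl group. Three things remain open. Which partner hands electrons to the other? Do the two new bonds come on equally? How high is the climb?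

For the direction of electron flow, the frontier orbitals come next: the gap from the HOMO of partner B to the LUMO of partner A at B3LYP-D3(BJ)/def2-SVP, 5.7 eV, is smaller than the gap from the HOMO of partner A to the LUMO of partner B at B3LYP-D3(BJ)/def2-SVP, 6.2 eV. Does charge really move that way? Charges are IAO charges and bond orders are Wiberg bond orders in the IAO basis, at B3LYP-D3(BJ)/def2-SVP. In the charges, partner B has given up 0.12 e of charge at the transition state, and partner A has taken up 0.12 e of charge at the transition state.

How long are the two new bonds at the point of highest energy on the path? The optimised structure has C4-C6 at 2.89 Å and C7-C2 at 1.84 Å at the transition state, with a single imaginary frequency of 457i cm-1. Which of the two has come further? At the transition state, C4-C6 is less advanced than C7-C2. In the bond orders, the bond order of C7-C2 at the transition state, 0.43, is larger than that of C4-C6, 0.12. C7-C2 has covered 44% of the way to its product bond order at the transition state, while C4-C6 has covered 12% of the way to its product bond order. Which new bond carries the motion across the saddle point? Of the stretching of the two forming bonds in the imaginary mode, C7-C2 makes up 100%. And what remains of the old multiple bonds? The structure has C4-C7 with a bond order of 1.41 at the transition state and C2-C6 with a bond order of 2.26.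

Where on the path does this point lie? This is an early transition state, and on average the two forming bonds stand at 28% of their change in bond order at the transition state.

How high is the climb, then? For the answer, note that unless something else is named, an energy here is an electronic energy at ωB97M-V/def2-TZVP on geometries from B3LYP-D3(BJ)/def2-SVP in the gas phase and a barrier is counted from the complex of the two partners. The calculation gives a barrier that comes to 29.7 kcal/mol in electronic energy above the complex of the two partners at ωB97M-V/def2-TZVP//B3LYP-D3(BJ)/def2-SVP in the gas phase. And where does the step end? The computed step closes with a reaction energy that comes to -56.4 kcal/mol in electronic energy between the minima at the two ends of the path at ωB97M-V/def2-TZVP//B3LYP-D3(BJ)/def2-SVP in the gas phase.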